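In `c1cncc(/[CH:2]=[CH:8]\[CH2:9][O:3][CH:5]=[CH2:7])c1` a pyridine ring is bonded to C2 through the ring carbon next but one to the nitrogen. C2 is one end of a carbon-carbon double bond, and the other end of that bond, C8, is bonded to the methylene carbon C9. C9 carries the ether oxygen O3, and O3 carries a vinyl group whose inner carbon is C5 and whose terminal methylene carbon is C7. The molecule is an allyl vinyl ether, with the pyridine ring on the allyl end that bears no oxygen. Counting along the chain gives C2, C8, C9, O3, C5, C7: six atoms, a double bond at each end, and a single carbon-oxygen bond in the middle. The reactant holds one ring as drawn, the pyridine, and so does the product.

The step as drawn is `c1cncc(/[CH:2]=[CH:8]\[CH2:9][O:3][CH:5]=[CH2:7])c1>>c1cncc([C@H:2]([CH2:7][CH:5]=[O:3])[CH:8]=[CH2:9])c1`. The two chain ends, C7 and C2, become bonded, and the middle bond of the chain, between O3 and C9, is lost. One bond thus forms and one breaks, and no atom enters or leaves. In the product C2 is a stereocentre bonded to hydrogen, the pyridine ring, C8 and C7. C7 is now a methylene carbon bonded to the aldehyde carbon C5, with O3 as the carbonyl oxygen, and C8 and C9 make up a new terminal vinyl group. At the saddle point the six reacting atoms form a ring with a chair shape. What remains is the height of the barrier.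

No structure was relaxed in a solvent: each number there rests on single points at the gas-phase geometries and is set against the gas phase; energies are electronic, at B3LYP-D3(BJ)/def2-SVP, the barrier counted from the minimum at the reactant end of the path; 0.5 kcal/mol or less counts as about the same. For this rearrangement the calculation gives a barrier of 28.0 kcal/mol in the gas phase. In acetonitrile the conductor-like model lowers the barrier by 0.9 kcal/mol and SMD lowers it by 0.3 kcal/mol: the second counts as about the same as in the gas phase. In toluene the conductor-like model lowers the barrier by 0.4 kcal/mol and SMD leaves it unchanged to the tenth of a kcal/mol: both count as about the same as in the gas phase. Acetonitrile and toluene leave the barrier about where the other does, 0.5 kcal/mol apart, both in the conductor-like model. The pyridine ring stands outside the six reacting atoms and is bonded to C2 on both sides of the arrow. The charges are IAO charges. The labelled atoms are C2, C8 and C9 of the allyl unit, the ether oxygen O3, and C5 and C7 of the vinyl group; at them C7-C2 forms, O3-C9 breaks, C5-O3 and C9-C8 each rise to a double bond, and C7-C5 and C8-C2 each drop to a single bond. The labelled atoms bear 0.16 e more charge, whatever its sign, at the transition state than at the reactant end of the path. Of every 100 steps computed alike whose labelled atoms bear over 0.10 e more charge, signs aside, at the transition state, acetonitrile in the conductor-like model lowers the barrier in 64, leaves it about the same in 20 and raises it in 16: this step is one of the 64 with the lower barrier; in SMD acetonitrile leaves this step's barrier about the same.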